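A: Start with `CS[C:3](=[S:7])[O:2][C@@H:9](C)[CH2:4]C#N`. C3 carries a methylthio group, the sulfur S7 on a double bond and the oxygen O2. O2 joins C3 to C9, and C9 bears a methyl group and one hydrogen. Next to C9 stands C4, with the cyano group, one plain hydrogen and H4. The chain from S7 to H4 runs through C3, O2, C9 and C4.

B: And where is it drawn to go?

A: To this: `CS[C:3](=[S:7])[O:2][C@@H:9](C)[CH2:4]C#N>>CS[C:3]([SH:7])=[O:2].C/[CH:9]=[CH:4]/C#N`. The step drawn here, read from left to right, is a Chugaev elimination.

B: Then the drawing gives the bonds. H4-S7 forms, and H4-C4 and C9-O2 break. O2-C3 rises to a double bond, C3-S7 drops to a single bond, and C4-C9 rises to a double bond. One molecule gives two, and the cut runs through C9-O2.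

A: The two products are `CS[C:3](=[O:2])[SH:7]`, which holds C3, and `C/[CH:9]=[CH:4]/C#N`, which holds C9 and C4. C3 keeps its methylthio group, O2 and S7, and S7 now holds the former H4. The reacting atoms H4, S7, C3, O2, C9 and C4 form a ring of six atoms at the transition state.

B: Good. Which numbers do we work with?

A: Barriers are counted from the minimum at the reactant end of the path; unless something else is named they are given in electronic energy, in the gas phase, at B3LYP-D3(BJ)/def2-SVP. The bond orders are of Wiberg's kind, in the IAO basis.

B: Where does the transition state lie?

A: The transition state lies at 61% of the stretch of the path in which the bonds change. Look there at H4-S7, H4-C4 and C9-O2: at 61% of the stretch of the path in which the bonds change the electronic energy at B3LYP-D3(BJ)/def2-SVP in the gas phase is 32.0 kcal/mol above the minimum at the reactant end of the path, with H4-S7 at 1.71 Å (bond order 0.41), H4-C4 at 1.31 Å (0.49), C9-O2 at 2.01 Å (0.34).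

B: How high is the barrier at that point?

A: The calculation finds a barrier of 32.0 kcal/mol in electronic energy above the minimum at the reactant end of the path at B3LYP-D3(BJ)/def2-SVP in the gas phase. Beside it stands a barrier of 37.3 kcal/mol in electronic energy above the minimum at the reactant end of the path at ωB97M-V/def2-TZVP//B3LYP-D3(BJ)/def2-SVP in the gas phase.

B: How far have the bond changes come at the transition state?

A: Judged by how far the bond changes have come at the transition state, 51% on average (under 40% early, over 60% late), the transition state is central; the per cent of the stretch says where it lies on the way, which is another measure. Along the path the bonds change in one stage.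

B: And how do H4-S7, H4-C4 and C9-O2 stand further along the stretch?

A: At 95% of the stretch of the path in which the bonds change the electronic energy at B3LYP-D3(BJ)/def2-SVP in the gas phase is 18.2 kcal/mol above the minimum at the reactant end of the path, with H4-S7 at 1.36 Å (bond order 0.89), H4-C4 at 1.87 Å (0.07), C9-O2 at 2.22 Å (0.08). The point at 95% of that stretch is not the path's end: its energy stands 18.4 kcal/mol above the minimum at the product end of the path. The step has a reaction energy in electronic energy between the minima at the two ends of the path at B3LYP-D3(BJ)/def2-SVP in the gas phase that comes to -0.2 kcal/mol.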